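Look at the four drawings with me, and start with the plainest of them, the hydrogen member, `N#[C:3][CH2:9]/[CH:1]=[N:8]/O`. Which groups sit on the atoms that react? C1 carries a hydrogen and is joined by a double bond to N8, and N8 carries a hydroxy group of its own. On its other side C1 is bonded to C9, a methylene carbon. C9 in turn holds the cyano group through the cyano carbon C3. Now you have a chain of four atoms, C3, C9, C1 and N8, and those are the atoms to watch.

What happens to that chain? Here is the step with every reacting atom labelled: `N#[C:3][CH2:9]/[CH:1]=[N:8]/O>>N#[C:3][N:8](O)[CH:1]=[CH2:9]`. The cyano group leaves C9 and ends up on N8. So N8-C3 forms and C9-C3 breaks. C9-C1 rises to a double bond, and C1-N8 drops to a single bond. Look at the product, `[CH2:9]=[CH:1][N:8](O)[C:3]#N`. N8 now bears the cyano group, its hydroxy group and C1, while C9 has become a terminal methylene carbon. At the transition state the reacting atoms form a ring of four atoms, and that holds in all four members. Each member also uses the same labels, so you can carry C1, C3, N8 and C9 from one drawing to the next.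

What changes from member to member? One thing only: the group on C1. The methyl member is `C/[C:1]([CH2:9][C:3]#N)=[N:8]\O`, going to `[CH2:9]=[C:1](C)[N:8](O)[C:3]#N`. The hydroxy member is `N#[C:3][CH2:9]/[C:1](O)=[N:8]/O`, going to `[CH2:9]=[C:1](O)[N:8](O)[C:3]#N`. The amino member is `N#[C:3][CH2:9]/[C:1](N)=[N:8]/O`, going to `[CH2:9]=[C:1](N)[N:8](O)[C:3]#N`. Notice where that group stands. It sits directly on a reacting atom, the middle atom of the chain C9-C1-N8, and it is bonded to neither end of the migration. You can sort the members by the atom that C1 holds. In the hydroxy member that atom is an oxygen, and in the amino member it is a nitrogen. In the methyl member it is a carbon, and in the hydrogen member it is a hydrogen. So two members put an atom with lone pairs on C1 and two do not.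

What would you predict from these drawings alone, with no computer at hand? A forecaster who saw only the structures reasoned as follows. The forecaster pictured the cyano group partly detached at the transition state, with a share of negative charge. It expected the chain C9-C1-N8 to carry the positive counterpart, with the heaviest share on C1. It reasoned that a group on C1 able to donate electron density should lower the barrier. The amino group was thought to be the strongest such donor, so it should give the lowest barrier. The forecaster argued that the amino group would also make N8 a better nucleophile toward C3. The hydroxy group should donate in the same way but less strongly. The methyl group should offer only weak help and come third. Hydrogen should offer no help at all and give the highest barrier. The forecaster expected the barrier to rise in the order amino, hydroxy, methyl, hydrogen.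

So how high are these climbs? You need the terms of the count in front of you. Barriers are counted from the minimum at the reactant end of the path; unless something else is named they are given in electronic energy, in the gas phase, at ωB97M-V/def2-TZVP//B3LYP-D3(BJ)/def2-SVP.

Now to the sequence of the four members: the blind forecast that the barriers would rise in the order the amino member, the hydroxy member, the methyl member and the hydrogen member does not hold: in rising order of the barrier in electronic energy above the minimum at the reactant end of the path at ωB97M-V/def2-TZVP//B3LYP-D3(BJ)/def2-SVP in the gas phase: the amino member, 68.9 kcal/mol; the methyl member, 73.6 kcal/mol; the hydrogen member, 76.4 kcal/mol, and the hydroxy member, 77.4 kcal/mol, about the same. Across the series the calculation finds a range of 8.5 kcal/mol between the lowest and the highest value of the barrier in electronic energy above the minimum at the reactant end of the path at ωB97M-V/def2-TZVP//B3LYP-D3(BJ)/def2-SVP in the gas phase in the series. Next to it stands a range of 9.0 kcal/mol between the lowest and the highest value of the barrier in electronic energy above the minimum at the reactant end of the path at B3LYP-D3(BJ)/def2-SVP in the gas phase in the series.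

Now take a second quantity, the cost of the whole rearrangement from one end of the path to the other. In rising order of the reaction energy in electronic energy between the minima at the two ends of the path at ωB97M-V/def2-TZVP//B3LYP-D3(BJ)/def2-SVP in the gas phase: the hydrogen member, 23.0 kcal/mol; the methyl member, 24.3 kcal/mol; the amino member, 29.0 kcal/mol; the hydroxy member, 31.7 kcal/mol. Does the reaction energy go along with the barrier here? Among the four members, in three of the five pairs that differ in both, the lower barrier in electronic energy above the minimum at the reactant end of the path at ωB97M-V/def2-TZVP//B3LYP-D3(BJ)/def2-SVP in the gas phase goes with the higher reaction energy between the minima at the two ends of the path, in the other two with the lower: the two do not go one way together.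

For the next question you need one term defined: by bond order is meant the Wiberg bond order in the IAO basis, at B3LYP-D3(BJ)/def2-SVP. How far has each bond travelled at the transition state? Stay with the plainest member for a moment. N8-C3 has covered 75% of the way to its product bond order at the transition state of the hydrogen member, and C9-C3 has covered 53% of the way to its product bond order. At the transition state of the hydrogen member, C9-C3 is less advanced than N8-C3. And with an oxygen on C1? N8-C3 has covered 73% of the way to its product bond order at the transition state of the hydroxy member, and C9-C3 has covered 52% of the way to its product bond order.

What about the two bonds taken as a pair, member by member? On average the two forming and breaking bonds stand at 64% of their change in bond order at the transition state of the hydrogen member, and on average the two forming and breaking bonds stand at 65% of their change in bond order at the transition state of the methyl member. Among the members with an oxygen or a nitrogen on C1, on average the two forming and breaking bonds stand at 63% of their change in bond order at the transition state of the hydroxy member, and on average the two forming and breaking bonds stand at 65% of their change in bond order at the transition state of the amino member. The transition state is late in all four members.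

One last quantity: how evenly do the bonds change? For the two members with hydrogen or carbon on C1, the calculation finds a synchronicity of 0.82 at the transition state of the hydrogen member and a synchronicity of 0.82 at the transition state of the methyl member. With oxygen or nitrogen on C1, you have a synchronicity of 0.83 at the transition state of the hydroxy member and a synchronicity of 0.83 at the transition state of the amino member.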